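`O=[S@@:1](c1ccco1)[O:4][CH2:6][CH:2]=[CH2:9]>>O=[S:1](c1ccco1)([CH2:9][CH:2]=[CH2:6])=[O:4]`

`COC(=O)c1ccc([S@@:1](=O)[O:4][CH2:6][CH:2]=[CH2:9])cc1>>COC(=O)c1ccc([S:1](=O)([CH2:9][CH:2]=[CH2:6])=[O:4])cc1`

Each of the two reactions drawn here, read from left to right, is a [2,3] rearrangement of an allyl sulfinate to an allyl sulfone.

One thing changes between the two structures: the group on S1. In the 2-furyl member, S1 carries a furan ring, five ring atoms with one oxygen among them, bonded to sulfur through the ring carbon next to that oxygen. In the 4-(methoxycarbonyl)phenyl member, S1 carries a benzene ring with a methyl ester on the ring carbon para to sulfur. Note to self: the rest of the drawing is common to both. Each reactant has S1 double-bonded to an unlabelled oxygen and single-bonded to O4, and O4 carries the allyl chain through C6, the methylene carbon. C2 is next along the chain, and C9 is the terminal alkene carbon, with C9-C2 as the double bond.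

In both members, C9-S1 forms and C6-O4 breaks in the same step. C9-C2 drops to a single bond, C2-C6 rises to a double bond, and O4-S1 rises to a double bond. At the transition state, S1, O4, C6, C2 and C9 form a ring of five atoms. The changed group sits directly on S1, an atom that gains a bond. Each product is an allyl sulfone: S1 holds O4 and the unlabelled oxygen, both double-bonded, plus its furyl or substituted phenyl group and the allyl chain through C9, with C6 as the terminal alkene carbon.

Every barrier below is computed at B3LYP-D3(BJ)/def2-SVP in the gas phase; either member's barrier starts from the reactant at its lowest located minimum; no structure is optimised anew for the other kind of energy: geometries and harmonic frequencies are those of B3LYP-D3(BJ)/def2-SVP; a gap is called only where it is larger than 1.0 kcal/mol; 298.15 K and 1 atm, ideal gas, are the conditions of the free energies.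

In electronic energy one finds a barrier of 38.1 kcal/mol for the 2-furyl member and of 35.0 kcal/mol for the 4-(methoxycarbonyl)phenyl member; the gap is 3.1 kcal/mol, and the lower barrier is the 4-(methoxycarbonyl)phenyl member's.

The 2-furyl member's barrier stands at 37.0 kcal/mol and the 4-(methoxycarbonyl)phenyl member's at 35.1 kcal/mol in free energy; the gap is 1.9 kcal/mol, and the lower barrier is the 4-(methoxycarbonyl)phenyl member's.

From electronic energy to free energy the 2-furyl member's barrier moves by -1.1 kcal/mol and the 4-(methoxycarbonyl)phenyl member's by +0.1 kcal/mol; the gap, the 4-(methoxycarbonyl)phenyl member's barrier less the 2-furyl member's, goes from -3.1 kcal/mol to -1.9 kcal/mol: a move of 1.2 kcal/mol.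

Taking the counted pairs of the class together, 97 pairs of 65 reactions, 0.5 kcal/mol is the median size of a barrier's move and 0.7 kcal/mol that of a gap's; eight of ten gaps move by 1.4 kcal/mol or less; of the 66 pairs whose gap is called in electronic energy, the order in free energy is the same in 44, the reverse in none and too close to call in 22; the count takes in this pair too.

Where a further pair of the class comes in, take the gap in electronic energy as the estimate of the gap in free energy, usually to within 1.4 kcal/mol; a barrier by itself moves by 0.5 kcal/mol in the median, no further than a gap (0.7 kcal/mol); these numbers leave aside how near the harmonic treatment comes to the truth.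

With 1.2 kcal/mol, the move of this pair's gap lies within the allowance of 1.4 kcal/mol; the order of the two holds, with the 4-(methoxycarbonyl)phenyl member the lower in electronic energy as in free energy.

How often such an estimate holds was counted on some computed cases of the class; for further cases it may hold less often.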